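I start with the two reactants, as drawn, and I read them atom by atom. The reaction is `C/[N+:5]([CH2-:6])=[CH:2]\C.c1ccc(C[C:7]#[CH:9])nc1>>C[N:5]1[CH2:6][C:7](Cc2ccccn2)=[CH:9][C@@H:2]1C`. As drawn, from left to right, this step is a 1,3-dipolar cycloaddition of an azomethine ylide to an alkyne.

I take the ylide. N5 sits in the centre and carries the positive charge and a methyl group. C6 is a methylene end with the negative charge, joined to N5 by a single bond. C2 is joined to N5 by a double bond, and it carries a methyl group and one hydrogen. The stretch of this partner that takes part is three atoms long: C6, N5, C2.

Now the alkyne. C7 and C9 share the triple bond. C9 is the terminal carbon and carries one hydrogen. C7 carries a methylene group, and that methylene group leads to a pyridine ring, at the carbon next to the ring nitrogen. I find that substituent unchanged in the product.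

Next I match the ends. In the product C2 is joined to C9, and C6 is joined to C7. Two bonds form, then: C2-C9 and C6-C7. The drawing closes a five-membered ring of N5, C6, C7, C9 and C2. C2-N5 drops to a single bond. C7-C9 is drawn double in the product, and the substituent still stands on C7. N5 keeps its methyl group and has no formal charge left. At the transition state the reacting atoms form a ring of five.

I fix my terms now. Energies are given in electronic energy at B3LYP-D3(BJ)/def2-SVP in the gas phase and a barrier is counted from the complex of the two partners, unless something else is named. The charges are IAO charges and the bond orders are of Wiberg's kind, in the IAO basis. Along the path the bonds change in one stage.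

Where does the transition state lie? 23% of the stretch of the path in which the bonds change lies before the transition state.

How far have the forming bonds come there? At the transition state the two forming bonds stand, on average, at 16% of their change in bond order; under 40% counts as early and over 60% as late, so it is early; the per cent of the stretch measures something else, the place on the way.

How high is the barrier? The calculation gives a 2.3 kcal/mol barrier in electronic energy above the complex of the two partners at B3LYP-D3(BJ)/def2-SVP in the gas phase. Beside it stands a 3.2 kcal/mol barrier in electronic energy above the complex of the two partners at ωB97M-V/def2-TZVP//B3LYP-D3(BJ)/def2-SVP in the gas phase.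

I look at C2-C9 and C6-C7 now. 25% of the way along the stretch of the path in which the bonds change, the electronic energy at B3LYP-D3(BJ)/def2-SVP in the gas phase lies 2.3 kcal/mol above the complex of the two partners; C2-C9 measures 2.52 Å (bond order 0.19), C6-C7 measures 2.54 Å (0.19).

I stay with the same two bonds, C2-C9 and C6-C7. 77% of the way along that stretch, the energy lies at -36.3 kcal/mol; C2-C9 measures 1.96 Å (bond order 0.78), C6-C7 measures 1.83 Å (0.82).

From the point at 77% of that stretch the energy has 41.4 kcal/mol yet to fall to the minimum at the product end of the path. The step carries a -77.7 kcal/mol reaction energy in electronic energy between the minima at the two ends of the path at B3LYP-D3(BJ)/def2-SVP in the gas phase.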